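Which bonds have to be made and which broken to get from one side to the other in `c1ccc([CH:1]=[N+:9]=[N-:3])cc1.CN(C)[C:8]#[N:7]>>CN(C)[C:8]1=[N:7][N:3]=[N:9][C@H:1]1c1ccccc1`?

The bonds to make are C1-C8 and N3-N7, each joining one molecule to the other. The step drawn here, read from left to right, is a 1,3-dipolar cycloaddition of a diazo compound to a nitrile.

On the left stands the diazo compound. Its C1 carries one hydrogen and a phenyl ring and is double-bonded to N9, which bears a formal positive charge; N9 is joined to the terminal N3, which bears a formal negative charge. Beside it stands the nitrile, whose C8 carries a dimethylamino group and is triple-bonded to the terminal N7.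

On the right stands a single molecule, built on a five-membered ring that runs C1, C8, N7, N3, N9 and closes back to C1. Nothing is broken outright. C1-N9 drops to a single bond, and C8-N7, a triple bond on the left, is a double bond on the right. The formal charges on N9 and N3 are gone. C1 now has four single bonds, to hydrogen, the phenyl ring, C8 and N9, and the product is drawn with one defined configuration at that carbon.

All energies are electronic energies in the gas phase; one set of geometries, optimised at B3LYP-D3(BJ)/def2-SVP, serves both levels; by reaction energy is meant the difference between the separate, relaxed molecules of the two sides. At B3LYP-D3(BJ)/def2-SVP this step's reaction energy is -20.3 kcal/mol; at ωB97M-V/def2-TZVP it is -24.1 kcal/mol; that is a shift of -3.8 kcal/mol. Over 63 counted steps of this class, the shift has a median of -2.8 kcal/mol, eight of ten from -4.2 kcal/mol to -0.4 kcal/mol; this step is among those counted and lies inside that span. Given a further step of the class, the reaction energy at ωB97M-V/def2-TZVP is estimated as the one at B3LYP-D3(BJ)/def2-SVP less 2.8 kcal/mol, with a margin of 2.4 kcal/mol, that span's farthest reach from its median; it is the shift's spread that the margin measures: how near either level comes to the true value is another matter. Worked on this step, -20.3 kcal/mol less 2.8 kcal/mol makes -23.1 kcal/mol; at ωB97M-V/def2-TZVP the calculation gives -24.1 kcal/mol; 1.0 kcal/mol apart, inside the margin.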